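Nothing is made or broken in this step: on both sides the same bonds hold, the same pyridine ring sits on the same fused core, and start and end are drawn alike. We put the molecule on the board: `[cH:10]1[c:3](-[c:1]2[cH:5]ccc3[c:6]2[n:7]nc(C(=O)N)c3N)[c:2](ccn1)[CH3:4]`. The moving part is C3-C1, the single bond joining the methyl-bearing pyridine ring to the carbocyclic half of the core. The amide and the amino group sit on the other ring of the core, away from C1, and N7 is bonded to C6. What happens here is a rotation around the bond that joins two aromatic rings, through the plane. Next to the axis, C10 bears a hydrogen, C2 bears a methyl group, C5 bears a hydrogen and C6 belongs to a fused ring. At the saddle point C2 faces C5 and C10 faces C6. We take our numbers from one source. A neural network potential named OrbMol v2 gave energies and geometries. Before those numbers, we retell how the forecaster reasoned from the drawing alone.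

The forecaster, with only the drawing and the motion in hand, set the amide and amino groups aside as too far off to do more than tune the electronics of the core. It took the methyl on C2 pressing against H5 in the flat form as the main cost, much as in an ortho-methylbiaryl, eased only by in-plane splaying and some methyl rotation. It read H10, acidified by the neighbouring pyridine nitrogen, as pointing at the lone pair of N7, a contact it judged neutral or mildly attractive rather than the harsh hydrogen clash that a carbon in that peri position would give. This made the chosen passage the easier of the two, with the methyl kept away from the fused side. It therefore looked for a barrier near that of a simple biaryl with one ortho methyl, raised a little by the crowding around N7. For the starting minimum it pictured a strong twist from the methyl, held short of perpendicular by the weak attraction to N7 and some residual conjugation.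

Now the board fills with the calculation. The potential imitates ωB97M-V with def2-TZVPD. The twist of one ring against the other is about 65° before the turn, 0° in the transition state and about 65° after the turn. The dihedral angle C2-C3-C1-C6 is 180° at the transition state. For the twist at the start the forecast stood at 62°, about 3° too narrow. Barriers start from the first minimum, as gas-phase electronic energy, except where stated. We read off a saddle point 16.2 kcal/mol above the start in electronic energy. A single initial conformer stands behind the barrier. Adding the thermal terms gives 17.3 kcal/mol as the free energy of activation at 298 K (Grimme's treatment of low modes). On the barrier in electronic energy the forecaster gave 8.5 kcal/mol, which is 7.7 kcal/mol too low.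

Now we mark the contacts on the drawing. On the edge where C2 faces C5, the closest contact at the saddle point is H4···H5 at 1.89 Å. At the saddle point, where C10 meets C6, H10···N7 is down to 1.97 Å. C3-C1 is 1.49 Å before the turn, 1.52 Å at the saddle and 1.49 Å after the turn. The angle C2-C3-C1 passes from 123° before the turn to 125° at the saddle point and to 123° after the turn. We now set the two ends of the step side by side. End minus start is 0.1 kcal/mol in electronic energy, too little to call one the lower. In free energy at 298 K, the end minus the start is 0.1 kcal/mol. Last, we mark what stays off the board. The passage with C2 facing C6 was not computed.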